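The bonds at stake can be read from `CC(=O)[C:1]#[N+:5][S-:9].C1C[C:3](=[O:6])C1>>CC(=O)[C:1]1=[N:5][S:9][C:3]2(CCC2)[O:6]1`: C1-O6 and S9-C3 have to be made, while C1-N5 and O6-C3 remain as bonds of reduced order. As drawn, from left to right, this step is a 1,3-dipolar cycloaddition of a nitrile sulfide to a carbonyl group.

The first partner, `CC(=O)[C:1]#[N+:5][S-:9]`, ends in a chain of three reacting atoms: C1, N5 and S9. As drawn, C1 is triply bonded to N5, N5 carries a formal positive charge, and S9, bonded to N5 alone, carries a formal negative charge. C1 bears an acetyl group and no hydrogen, so the atom next to C1 is itself a carbonyl carbon. This acetyl group stands unchanged on both sides of the reaction, with its carbon-oxygen double bond and its methyl group intact.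

The second partner, `[O:6]=[C:3]1CCC1`, is cyclobutanone. Its carbonyl carbon is a member of a four-membered ring. That carbon is C3: it carries O6 by a double bond, bears no hydrogen, and has a methylene group on each side, and a third methylene group completes the ring. O6 is bonded to C3 alone.

The product is `CC(=O)[C:1]1=[N:5][S:9][C:3]2(CCC2)[O:6]1`. In this step, the new bond C1-O6 links the acetyl-bearing carbon of the first partner to the oxygen of the second, and the new bond S9-C3 links the sulfur of the first partner to the carbonyl carbon of the second. O6-C3 drops to a single bond. C1-N5, a triple bond as drawn in the first partner, is drawn as a double bond in the product. The bond between nitrogen and sulfur is drawn single on both sides. The formal charges on N5 and S9 are gone from the product, which is drawn without charges.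

The new ring runs from C1 through N5, S9, C3 and O6 back to C1. C3 now belongs to this ring and to the cyclobutane ring, a spiro centre bonded to O6, S9 and the two methylene groups. C1 keeps its acetyl group and now carries O6 as well as N5.

Energies are electronic, at B3LYP-D3(BJ)/def2-SVP in the gas phase, counted from the complex of the two partners; how far a bond has come means the share made of its change in Wiberg bond order between the path's two ends. This step's barrier is 14.7 kcal/mol and its reaction energy -19.2 kcal/mol. At the saddle point C1-O6 measures 1.91 Å (bond order 0.35) and S9-C3 measures 2.58 Å (bond order 0.35). At the saddle point the two forming bonds have come 35% of their way on the mean; its class, 56 steps computed alike, has a median of 32%, with eight of ten from 29% to 34%: this step lies at the upper edge of that span, within a point of its end. Cut in two at their median reaction energy, -23.5 kcal/mol, these steps stand so: the more downhill half has its saddle points at a median of 31%, the other half at 32%: within a point of each other: in this class the two halves do not part; this step is of the less downhill half. Beside two other classes computed alike, from the most downhill on, each with its median reaction energy and the median of how far the bonds have come at its saddle points: an addition of a singlet carbene to an alkyne (a cyclopropene forms), 112 steps: -65.7 kcal/mol, 25%; this step's class, 56 steps: -23.5 kcal/mol, 32%; a [3,3]-sigmatropic shift of an allylic azide (Winstein rearrangement), 47 steps: +3.7 kcal/mol, 53%. A next step of this step's class has 3 points to allow for around the class's median: eight of ten or more of its steps keep within that. This step's reaction energy is better taken from ωB97M-V/def2-TZVP, which on the same geometries gives -29.1 kcal/mol. At ωB97M-V/def2-TZVP the median reaction energy for this step's class would be about -36 kcal/mol in place of -23.5 kcal/mol.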